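`CC(=O)N(C)[C@@H:4](C)[C:1](=O)[N:8]=[N+:7]=[N-:2]`

Start with what sits on the reacting atoms. C4 carries one hydrogen, a methyl group and a nitrogen that bears a methyl group and an acetyl group; its fourth bond is to the carbonyl carbon C1. C1 has a double bond to its oxygen and a single bond to N8, the inner end of the azide chain N8, N7, N2, with the formal plus charge on N7 and the formal minus charge on N2.

The step as drawn: `CC(=O)N(C)[C@@H:4](C)[C:1](=O)[N:8]=[N+:7]=[N-:2]>>CC(=O)N(C)[C@@H:4](C)[N:8]=[C:1]=O.[N:7]#[N:2]`. As drawn, from left to right, this step is a Curtius rearrangement.

The left side is one molecule, the acyl azide `CC(=O)N(C)[C@@H:4](C)[C:1](=O)[N:8]=[N+:7]=[N-:2]`. The right side is two molecules, the isocyanate `CC(=O)N(C)[C@@H:4](C)[N:8]=[C:1]=O` and dinitrogen `[N:7]#[N:2]`. The new bond on the product side is C4-N8, and the stereocentre C4 has N8 in the place where C1 stood. C4-C1 and N8-N7 are lost. C1-N8 rises to a double bond, and C1 now stands between N8 and its oxygen, with a double bond to each. N7-N2 rises to a triple bond, and these two atoms make up a molecule of their own. Both products are drawn with zero formal charges.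

The energies are electronic, in the gas phase; a reaction energy is the difference between the separate, relaxed molecules of the two sides; the geometries come from B3LYP-D3(BJ)/def2-SVP and stay the same at both levels. The reaction energy of this step is -49.2 kcal/mol at B3LYP/def2-SVP, -45.4 kcal/mol at B3LYP-D3(BJ)/def2-SVP: the reaction energy shifts by +3.8 kcal/mol. In this class, with 224 steps counted, the same change of level shifts the reaction energy by +3.2 kcal/mol in the median, by +2.4 kcal/mol to +3.8 kcal/mol in eight of ten; among those counted, this step lies at the upper end of that span. For a further step of this class, the class's rule gives its reaction energy at B3LYP-D3(BJ)/def2-SVP as the one at B3LYP/def2-SVP plus 3.2 kcal/mol, usually to within 0.8 kcal/mol, as far as that span reaches from the median; the margin is on the shift between the two levels alone, not on how accurate either level is. Worked on this step, -49.2 kcal/mol plus 3.2 kcal/mol makes -46.0 kcal/mol; the calculation at B3LYP-D3(BJ)/def2-SVP has -45.4 kcal/mol, a gap of 0.6 kcal/mol, inside the margin.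

How often such an estimate holds was counted on some computed cases of the class; for further cases it may hold less often.

On the same geometries the more reliable ωB97M-V/def2-TZVP gives this step a reaction energy of -55.2 kcal/mol.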